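The forecaster's first thought on seeing `CC/[CH:7]=[CH:5]/[O:8][CH2:1]/[CH:4]=[CH:2]\C` beside `CC[C@H:7]([C@@H:2](C)[CH:4]=[CH2:1])[CH:5]=[O:8]` concerned the shape of the change. The forecaster pictured a pericyclic shift running through a closed ring of the reacting atoms. What can be read off the drawings themselves? O8-C1 breaks and C7-C2 forms. C5-O8 rises to a double bond, and C1-C4 rises to a double bond. C7-C5 drops to a single bond, and C4-C2 drops to a single bond. C7 carries an ethyl group and C2 a methyl group. The reacting atoms form a ring of six at the transition state, and its shape is a boat.

How high should the barrier be? The forecaster reasoned that a strong carbon-oxygen bond would have to be loosened before the weak interaction between the two carbon termini could pay for it. It reasoned that the gain from the new carbonyl group would arrive only toward the end. The forecaster argued that the boat would cost more than a chair, and it mistakenly thought that the ethyl and methyl groups would be brought into contact across the forming bond, though in this boat each of them faces a hydrogen instead. From this the forecaster expected one barrier of considerable height.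

What of the two distances? The forecaster thought that the forming carbon-carbon bond would still be long because it should be the interaction that develops afterwards. The breaking carbon-oxygen bond was expected to be already stretched. The forecaster judged that the methyl group on C2 would make the oxygen side somewhat more dissociative, and it thought that the boat would keep the termini further apart. With making and breaking both expected to stand near their midpoint, the forecaster concluded that the transition state would be central.

Now each item needs its number, and geometry comes before energy. Where does the new bond stand at the saddle point? The optimised structure has C7-C2 at 2.49 Å at the transition state, to be set against C7-C2 at 1.54 Å at the product end of the path. On this distance, the blind forecast of 2.27 Å for C7-C2 at the transition state is 0.22 Å shorter than the calculated value. And the bond that is given up? It starts with O8-C1 at 1.42 Å at the reactant end of the path, and the saddle point shows O8-C1 at 2.02 Å at the transition state. The forecast of 1.95 Å for O8-C1 is 0.07 Å shorter than the calculated value and counts as a hit.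

A length alone does not tell how much bonding remains, and that needs a convention: charges are IAO charges and bond orders are Wiberg bond orders in the IAO basis, at B3LYP-D3(BJ)/def2-SVP. In these terms the calculation finds a C7-C2 bond order of 0.25 at the transition state and an O8-C1 bond order of 0.36. Expressed as progress, C7-C2 has covered 26% of the way to its product bond order, while O8-C1 has covered 62% of the way to its product bond order. Bond making thus falls short of the midpoint near which the forecaster expected it. The four bonds that only change their order can be asked the same question. The two on the oxygen side of the ring come out with a C5-O8 bond order of 1.43 and a C7-C5 bond order of 1.49, and the allyl part has a C1-C4 bond order of 1.43 and a C4-C2 bond order of 1.51. For the pair of bonds made and given up, the two forming and breaking bonds have made 44% of their change in bond order on average. Regarding the place of the saddle point on the path, the blind forecast that the transition state would be central holds: this is a central transition state.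

What remains to be known is the height. Before any energy can be read, its terms must be fixed: energies are given in electronic energy with zero-point energy at ωB97M-V/def2-TZVP//B3LYP-D3(BJ)/def2-SVP in the gas phase, unless something else is named, and a barrier is counted from the reactant at its lowest located minimum. What the rearrangement returns is a -16.7 kcal/mol reaction energy in electronic energy with zero-point energy between the separate, relaxed molecules of the two sides at ωB97M-V/def2-TZVP//B3LYP-D3(BJ)/def2-SVP in the gas phase. The climb to the boat saddle point comes out as a 35.8 kcal/mol barrier in electronic energy with zero-point energy above the reactant at its lowest located minimum at ωB97M-V/def2-TZVP//B3LYP-D3(BJ)/def2-SVP in the gas phase. For that height, the blind forecast of 34.0 kcal/mol for the barrier in electronic energy with zero-point energy above the reactant at its lowest located minimum at ωB97M-V/def2-TZVP//B3LYP-D3(BJ)/def2-SVP in the gas phase lies 1.8 kcal/mol under the calculated value and counts as a hit.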